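What can be read off the drawing alone? In the reactant `[H]/N=C\[C:9]([O:1][CH:8]=O)=[CH:2]/C`, C9 carries three things: an imine carbon, the oxygen O1, and a double bond to C2. O1 in turn bears the formyl carbon C8, and C2 bears a methyl group and a hydrogen. In the product `[H]/N=C\[C:9](=[O:1])[CH:2](C)[CH:8]=O` the formyl group sits on C2. So C2-C8 forms and C8-O1 breaks. C9-O1 rises to a double bond, and C2-C9 drops to a single bond. The four reacting atoms O1, C9, C2 and C8 make up a ring of four atoms at the transition state.

What would somebody say who has only these drawings? The forecaster reasoned that a formyl group walking across the oxygen-carbon-carbon unit should find no place to rest, so the path would run in one stage. It reasoned that a four-centre shift of this sort should be orbitally disfavoured, so the barrier was expected to be high for a thermal step within one molecule. The forecaster thought that the imine group next to C9 would support the carbonyl growing there, and that this would make it cheaper to release C8 from O1. The forecaster pictured the formyl group becoming only weakly bound to the oxygen and then reaching for C2, so C8-O1 should change before C2-C8. It judged that the energy released and the unfavourable ring would pull in opposite directions, so the transition state should be central.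

Before any number can be weighed, its conventions have to be known. For the energies, barriers are counted from the minimum at the reactant end of the path; unless something else is named they are given in electronic energy, in the gas phase, at B3LYP-D3(BJ)/def2-SVP. For the bonds, the charges are IAO charges and the bond orders are of Wiberg's kind, in the IAO basis.

Where do the formyl carbon and its two partners stand on the reactant side of the path? In the calculation, 24% into the stretch of the path in which the bonds change, the electronic energy at B3LYP-D3(BJ)/def2-SVP in the gas phase stands at 20.9 kcal/mol above the minimum at the reactant end of the path; C2-C8 is 2.37 Å long (bond order 0.06), C8-O1 is 1.41 Å long (0.93).

How high is the top? The path's own summit amounts to a 43.7 kcal/mol barrier in electronic energy above the minimum at the reactant end of the path at B3LYP-D3(BJ)/def2-SVP in the gas phase. A second functional on the same geometries gives a 45.4 kcal/mol barrier in electronic energy above the minimum at the reactant end of the path at ωB97M-V/def2-TZVP//B3LYP-D3(BJ)/def2-SVP in the gas phase. On the height, the blind forecast of 38.0 kcal/mol for the barrier in electronic energy above the minimum at the reactant end of the path at B3LYP-D3(BJ)/def2-SVP in the gas phase lies 5.7 kcal/mol under the calculated value.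

Where along the bond changes does this summit lie? The blind forecast that the transition state would be central holds: judged by how far the bond changes have come, the transition state is central.

Which of the two bonds to C8 goes through its change ahead of the other? The sequence: the forecast that C8-O1 would change before C2-C8 along the path stays open: the calculation does not settle it.

Is there any resting place between the two ends? As to the form of the path, the forecast that the path would run in one stage holds: the path has a single stage.

What remains to be checked is the product side, where the thing to look at is again C8 and its distances to C2 and O1. There, 99% into the stretch of the path in which the bonds change, the electronic energy at B3LYP-D3(BJ)/def2-SVP in the gas phase stands at 15.1 kcal/mol above the minimum at the reactant end of the path; C2-C8 is 1.60 Å long (bond order 0.90), C8-O1 is 2.25 Å long (0.06).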